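The forecaster had the structures, the bonds that change, the level, the medium and the question asked; every computed number stayed hidden. As drawn, the reaction is `COC(=O)[C:5]#[N+:9][N-:7]C.C[C:8]#[C:1]c1ccccn1>>COC(=O)[c:5]1[n:9][n:7](C)[c:8](C)[c:1]1-c1ccccn1`. As drawn, from left to right, this step is a 1,3-dipolar cycloaddition of a nitrile imine to an alkyne. Partner A is `C[N-:7][N+:9]#[C:5]C(=O)OC`, which bears C5, N7 and N9, and partner B is `C[C:8]#[C:1]c1ccccn1`, which bears C1 and C8.

The drawing of partner A shows an ester group on C5 and a methyl group on N7, with N9 standing between these two atoms. N9 carries a formal positive charge and N7 a formal negative one. C5 and N9 are joined by a triple bond. In partner B a triple bond joins C1 and C8, a methyl group sits on C8 and a pyridyl ring sits on C1. Two new bonds close the product ring: C5-C1 forms and N7-C8 forms. The five-membered ring of the product contains C5, N9, N7, C8 and C1, and it carries the ester, both methyl groups and the pyridyl ring as substituents.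

The forecaster reasoned that the ester group would pull electron density out of the dipole. That pull should make C5 the electrophilic end. The forecaster reasoned that the methylated N7 would be the softer, more nucleophilic end. The methyl group on C8 was thought to push density toward C1, and that push would make C1 the more nucleophilic alkyne carbon. The forecaster expected the forming C5-C1 contact to be the shorter of the two at the saddle point. The forecaster judged nitrile imines to be reactive dipoles with small distortion costs. The forecaster reasoned that the ester would lower the dipole's empty orbital enough to engage the alkyne. The forecaster argued that an alkyne would be somewhat stiffer to bend than an alkene, and that this stiffness would keep the barrier from vanishing. From these considerations the barrier in enthalpy would have a definite place on the energy scale. The forecaster concluded that the transition state should lie early along the path. Long forming bonds should mark that saddle point, with a strongly exothermic ring formation expected behind it.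

At the transition state the reacting atoms form a ring of five atoms. The optimised structure has a C5-C1 distance of 2.30 Å at the transition state. The forecast of 2.20 Å for C5-C1 was 0.10 Å too short, which counts as a hit. The second new bond appears with an N7-C8 distance of 2.46 Å. The forecast of 2.50 Å for N7-C8 was 0.04 Å too long, which counts as a hit. The far end of the path holds a C5-C1 distance of 1.43 Å at the product end of the path and an N7-C8 distance of 1.37 Å.

How far have the bonds come? Bond orders are Wiberg bond orders in the IAO basis and charges are IAO charges, at B3LYP-D3(BJ)/def2-SVP. The saddle point carries a C5-C1 bond order of 0.21 at the transition state and an N7-C8 bond order of 0.17. Among the bonds already present in the partners, the same structure has an N9-N7 bond order of 1.49, a C5-N9 bond order of 2.05 and a C1-C8 bond order of 2.51. C5-C1 stands at 17% of its change in bond order, and N7-C8 stands at 14% of its change in bond order. On average the two forming bonds stand at 16% of their change in bond order. The blind forecast that the transition state would be early holds: the saddle point is early. At the transition state, C5-C1 and N7-C8 are about equally far along, and along the path the bonds change in one stage.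

The frontier orbitals come next. Partner A has the HOMO of partner A at -6.5 eV at B3LYP-D3(BJ)/def2-SVP and the LUMO of partner A at -1.3 eV at B3LYP-D3(BJ)/def2-SVP. Partner B has the HOMO of partner B at -6.5 eV at B3LYP-D3(BJ)/def2-SVP and the LUMO of partner B at -1.2 eV at B3LYP-D3(BJ)/def2-SVP. Across the two partners, the gap from the HOMO of partner A to the LUMO of partner B at B3LYP-D3(BJ)/def2-SVP, 5.3 eV, and the gap from the HOMO of partner B to the LUMO of partner A at B3LYP-D3(BJ)/def2-SVP, 5.3 eV, are about the same.

Energies complete the account, and unless something else is named, barriers are counted from the separated molecules and given in enthalpy, in the gas phase, at ωB97M-V/def2-TZVP//B3LYP-D3(BJ)/def2-SVP. Overall, the step has a reaction energy of -111.0 kcal/mol in enthalpy between the separate, relaxed molecules of the two sides at ωB97M-V/def2-TZVP//B3LYP-D3(BJ)/def2-SVP in the gas phase. Splitting the saddle point into its parts, the 10.7 kcal/mol of electronic energy to distort partner A, the 7.6 kcal/mol of electronic energy to distort partner B and the electronic interaction energy of -15.0 kcal/mol between them add up to the barrier of 3.3 kcal/mol in electronic energy above the separated molecules at B3LYP-D3(BJ)/def2-SVP in the gas phase. Turning to a continuum medium, the barrier, counted from the separated molecules, rises by 1.7 kcal/mol on the way from the gas phase into the SMD (solvation model based on density) continuum model of toluene, at B3LYP-D3(BJ)/def2-SVP, in electronic energy. For the second medium, the barrier, counted from the separated molecules, rises by 2.1 kcal/mol on the way from the gas phase into the SMD (solvation model based on density) continuum model of acetonitrile, at B3LYP-D3(BJ)/def2-SVP, in electronic energy. What remains is the height of the barrier in enthalpy across the methods: on the geometries optimised at B3LYP-D3(BJ)/def2-SVP, the saddle point's and those of the minima on both sides, the barrier in enthalpy above the separated molecules in the gas phase comes to 3.6 kcal/mol at B3LYP-D3(BJ)/def2-SVP, 2.9 kcal/mol at B3LYP-D3(BJ)/6-31G(d), 3.7 kcal/mol at PBE0-D3(BJ)/def2-SVP, 7.2 kcal/mol at PBE0-D3(BJ)/def2-TZVP and 8.0 kcal/mol at ωB97M-V/def2-TZVP. The blind forecast of 11.0 kcal/mol for the barrier in enthalpy above the separated molecules at ωB97M-V/def2-TZVP//B3LYP-D3(BJ)/def2-SVP in the gas phase was 3.0 kcal/mol too high.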